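In `O=c1o[cH:3][c:7](C(F)(F)F)[cH:9][cH:4]1.c1coc([C:5]#[CH:1])c1>>O=C1O[C@H:3]2[C:7](C(F)(F)F)=[CH:9][C@@H:4]1[CH:1]=[C:5]2c1ccco1` two bonds have to be made, C4-C1 and C3-C5, and no bond has to be broken; the other changes are changes of bond order. As drawn, from left to right, this step is a Diels-Alder reaction of a 2-pyrone with an alkyne. The pyrone is a six-membered ring of one oxygen and five carbons, with the carbonyl carbon bonded to the ring oxygen. Its four remaining ring carbons run C3, C7, C9, C4. C3 bears a hydrogen and is bonded to the ring oxygen; C4 bears a hydrogen and is bonded to the carbonyl carbon. C9 bears a hydrogen, and C7 carries the trifluoromethyl group. The alkyne is a terminal one: C1 bears a hydrogen, and C5 carries a furan ring, attached through the ring carbon next to the furan oxygen. The bond list pairs the hydrogen-bearing C1 with C4, on the side of the carbonyl carbon, and the furan-bearing C5 with C3, on the side of the ring oxygen. Drawn with alternating bonds, the pyrone has double bonds at C7-C3 and C4-C9 and a single bond at C9-C7. C7-C3 and C4-C9 each drop to a single bond, C9-C7 rises to a double bond, and the triple bond C1-C5 drops to a double bond. The product is a bicyclic lactone: a new six-membered carbon ring, C3, C7, C9, C4, C1, C5, is spanned between C3 and C4 by the ring oxygen and the carbonyl carbon. C3 now bears the oxygen, a hydrogen, C7 and C5; C4 bears the carbonyl carbon, a hydrogen, C9 and C1. Electronic energies in the gas phase, barriers from the separated molecules; both levels on geometries from B3LYP-D3(BJ)/def2-SVP. The barrier of this step: 21.7 kcal/mol at M06-2X/def2-TZVP; 20.9 kcal/mol at ωB97M-V/def2-TZVP; the move, -0.8 kcal/mol. Of its class 30 steps are computed alike: for them that move has a median of -0.6 kcal/mol, and eight of ten lie between -1.0 kcal/mol and -0.2 kcal/mol: this step lies inside that span. For a next step of this class computed alike: add the class's median to the barrier at M06-2X/def2-TZVP and allow for 0.4 kcal/mol: in eight of ten or more of these steps the sum lay that near the barrier at ωB97M-V/def2-TZVP. This step's own sum, 21.1 kcal/mol, misses its barrier at ωB97M-V/def2-TZVP by 0.2 kcal/mol: within the allowance; taken as it is, the barrier at M06-2X/def2-TZVP misses that at ωB97M-V/def2-TZVP by 0.8 kcal/mol; this step is itself among the 30 steps counted.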